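Question: for the ring opening `C1OC[CH2:8][CH2:6][O:7]1>>C(OC[CH3:8])[O+:7]=[CH-:6]`, how high is the barrier at each level applied to it, and how does the number move when the level changes?

Answer. The reactant `[CH2:8]1COC[O:7][CH2:6]1` is a saturated ring of six atoms, four carbons and two oxygens. C6 is a ring carbon that carries H6 and is bonded on one side to the ring oxygen O7 and on the other side to the methylene carbon C8. C8 has only carbon neighbours in the ring: C6 and a further methylene group that is itself bonded to the other oxygen. Between the two oxygens sits one more methylene group.

In the product `[CH-:6]=[O+:7]COC[CH3:8]` the ring is open. The bond C8-C6 breaks, and this is what opens the ring. The bond C6-H6 breaks and the bond C8-H6 forms, so C8 ends as the methyl carbon of an ethyl group on oxygen. C6 stays attached to O7 alone among the heavy atoms and keeps one hydrogen. As drawn, C6-O7 rises to a double bond, with a formal negative charge on C6 and a formal positive charge on O7. At the saddle point the reacting atoms C6, H6 and C8 form a ring of three atoms. The saddle point and the minima on both sides were optimised at B3LYP-D3(BJ)/def2-SVP in the gas phase; every other level enters as a single point on those geometries.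

What stays open after reading the structures? How high is the climb to a saddle point at which two bonds break and one forms? What does each of the other levels make of the same climb? How far apart in energy are the ring and the open chain?

As to conventions, what follows is electronic energy at B3LYP-D3(BJ)/def2-SVP in the gas phase wherever nothing else is named, with each barrier counted from the minimum at the reactant end of the path. For the barriers the calculation gives the following result: on the geometries optimised at B3LYP-D3(BJ)/def2-SVP, the saddle point's and those of the minima on both sides, the barrier in electronic energy above the minimum at the reactant end of the path in the gas phase comes to 87.2 kcal/mol at B3LYP/def2-SVP, 91.2 kcal/mol at M06-2X/def2-TZVP and 86.9 kcal/mol at B3LYP-D3(BJ)/def2-SVP.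

Next come the reaction energies. The calculation gives a reaction energy of 70.0 kcal/mol in electronic energy between the minima at the two ends of the path at B3LYP/def2-SVP//B3LYP-D3(BJ)/def2-SVP in the gas phase. It also gives a reaction energy of 72.2 kcal/mol in electronic energy between the minima at the two ends of the path at M06-2X/def2-TZVP//B3LYP-D3(BJ)/def2-SVP in the gas phase. Beside these the calculation gives a reaction energy of 71.0 kcal/mol in electronic energy between the minima at the two ends of the path at B3LYP-D3(BJ)/def2-SVP in the gas phase.

Now the shifts of the barrier. According to the calculation, going from B3LYP-D3(BJ)/def2-SVP to B3LYP/def2-SVP//B3LYP-D3(BJ)/def2-SVP, in electronic energy in the gas phase, moves the barrier, counted from the minimum at the reactant end of the path, by 0.3 kcal/mol, which counts as about the same. According to the calculation again, going from B3LYP-D3(BJ)/def2-SVP to M06-2X/def2-TZVP//B3LYP-D3(BJ)/def2-SVP, in electronic energy in the gas phase, raises the barrier, counted from the minimum at the reactant end of the path, by 4.3 kcal/mol.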